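In `CC(=O)C[S:2]C.Fc1ccc([CH2:9][Cl:3])cc1>>CC(=O)C[S@@+:2](C)[CH2:9]c1ccc(F)cc1.[Cl-:3]`, S2 carries a methyl group and a methylene group bonded to a ketone carbon, and C9 carries Cl3 and a benzene ring with a fluorine para to it. The left side holds two neutral molecules. The right side holds a sulfonium cation, with the formal positive charge on S2, and a chloride anion. S2-C9 forms and C9-Cl3 breaks. As drawn, from left to right, this step is a bimolecular alkylation of a sulfide by an alkyl halide to a sulfonium salt.

What height of barrier, and what balance between the two sides, might one read from these groups? The forecaster reasoned that the ketone near S2 would make the sulfur a slightly weaker nucleophile and raise the barrier. The forecaster reasoned that the benzene ring would stabilise the transition state at C9 by conjugation. The para fluorine was thought to have little net effect. The forecaster judged chloride a good leaving group. The forecaster argued that separated ions would stay costly against neutral partners in a polar continuum. It expected the product side to lie above the reactant side in electronic energy.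

How high does the calculation place the saddle point? The level is ωB97M-V/def2-TZVP//B3LYP-D3(BJ)/ma-def2-SVP (with p functions on hydrogen) in a conductor-like polarizable continuum model of acetonitrile and the energies are given in electronic energy, unless something else is named; a barrier is counted from the separated molecules; the geometries were optimised in that medium too. For this sulfur and this chloride, the calculation finds a barrier of 18.4 kcal/mol in electronic energy above the separated molecules at ωB97M-V/def2-TZVP//B3LYP-D3(BJ)/ma-def2-SVP (with p functions on hydrogen) in a conductor-like polarizable continuum model of acetonitrile. Concerning the height of the saddle point, the blind forecast of 22.0 kcal/mol for the barrier in electronic energy above the separated molecules at ωB97M-V/def2-TZVP//B3LYP-D3(BJ)/ma-def2-SVP (with p functions on hydrogen) in a conductor-like polarizable continuum model of acetonitrile was 3.6 kcal/mol too high.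

From where else can the climb be counted? The reactant end of the path is a complex of the two partners, a minimum of its own and a second starting point. Measured from there, the same saddle point stands at a barrier of 23.0 kcal/mol in electronic energy above the complex of the two partners at ωB97M-V/def2-TZVP//B3LYP-D3(BJ)/ma-def2-SVP (with p functions on hydrogen) in a conductor-like polarizable continuum model of acetonitrile. The geometry's own level offers a comparison between the two starting points. Counted from the complex of the two partners the barrier in electronic energy at B3LYP-D3(BJ)/ma-def2-SVP (with p functions on hydrogen) in a conductor-like polarizable continuum model of acetonitrile is 6.0 kcal/mol higher than counted from the separated molecules. The depth of the complex is no sharp number here: in a double-zeta basis close partners borrow each other's basis functions, and that lowers both the complex and the transition state by a few kcal/mol against the separated molecules.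

What do other levels give for the same structures? On the geometries optimised at B3LYP-D3(BJ)/ma-def2-SVP (with p functions on hydrogen), the saddle point's and those of the minima on both sides, the barrier in electronic energy above the separated molecules in a conductor-like polarizable continuum model of acetonitrile comes to 6.2 kcal/mol at B3LYP-D3(BJ)/ma-def2-SVP (with p functions on hydrogen), 19.4 kcal/mol at M06-2X/def2-TZVP, 14.5 kcal/mol at PBE0-D3(BJ)/def2-TZVP, 17.6 kcal/mol at ωB97X-D/def2-TZVP and 18.4 kcal/mol at ωB97M-V/def2-TZVP.

And what does the medium contribute? Three continuum media can be set against the gas phase. Going from the gas phase to a conductor-like polarizable continuum model of dichloromethane at B3LYP-D3(BJ)/ma-def2-SVP (with p functions on hydrogen), both on the geometries optimised in a conductor-like polarizable continuum model of acetonitrile, in electronic energy, lowers the barrier, counted from the separated molecules, by 12.7 kcal/mol. Next, going from the gas phase to a conductor-like polarizable continuum model of acetonitrile at B3LYP-D3(BJ)/ma-def2-SVP (with p functions on hydrogen), both on the geometries optimised in a conductor-like polarizable continuum model of acetonitrile, in electronic energy, lowers the barrier, counted from the separated molecules, by 14.5 kcal/mol. Last, going from the gas phase to a conductor-like polarizable continuum model of water at B3LYP-D3(BJ)/ma-def2-SVP (with p functions on hydrogen), both on the geometries optimised in a conductor-like polarizable continuum model of acetonitrile, in electronic energy, lowers the barrier, counted from the separated molecules, by 14.8 kcal/mol.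

Where does the step lead once the chloride has left? The step ends at a 0.4 kcal/mol reaction energy in electronic energy between the minima at the two ends of the path at ωB97M-V/def2-TZVP//B3LYP-D3(BJ)/ma-def2-SVP (with p functions on hydrogen) in a conductor-like polarizable continuum model of acetonitrile. The same path shows a -3.4 kcal/mol reaction energy in electronic energy between the minima at the two ends of the path at B3LYP-D3(BJ)/ma-def2-SVP (with p functions on hydrogen) in a conductor-like polarizable continuum model of acetonitrile. The products stand at a 2.0 kcal/mol reaction energy in electronic energy between the separate, relaxed molecules of the two sides at ωB97M-V/def2-TZVP//B3LYP-D3(BJ)/ma-def2-SVP (with p functions on hydrogen) in a conductor-like polarizable continuum model of acetonitrile. The blind forecast of 5.0 kcal/mol for the reaction energy in electronic energy between the separate, relaxed molecules of the two sides at ωB97M-V/def2-TZVP//B3LYP-D3(BJ)/ma-def2-SVP (with p functions on hydrogen) in a conductor-like polarizable continuum model of acetonitrile was 3.0 kcal/mol too high.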